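Start at the amino acid end of this one: `c1c[c:9]([CH2:8]C)[c:7]([cH:2]c1)-[c:5]1[c:3]2[cH:10]c(C(NC[C@@H](C(O)=O)N)=O)[nH]c2c(Cl)c[cH:6]1`. From the carboxylic acid and the carbon bearing the amine, a methylene leads to the amide nitrogen, and the amide carbonyl sits on the five-membered ring of an indole. The six-membered part of that indole carries a chlorine, and at C5 it joins C7 of a benzene ring with an ethyl group. A neural network potential named OrbMol v2 produced the coordinates and energies. The bond that turns is C7-C5. The motion is a biaryl-type turn through the plane. Of the four atoms beside the axis, C2 bears a hydrogen, C9 bears a methylene carbon, C6 bears a hydrogen and C3 belongs to a fused ring. Going through the plane brings C9 past C6 and C2 past C3. Only this passage was computed, not the one that brings C9 past C3.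

Working from the drawing alone, the forecaster saw no large groups on the indole side beside the axis, only H6 on C6 and H10 on the five-membered ring, which splays outward and seemed less intrusive than the matching hydrogen in a naphthalene. This passage looked like the easier flat route, with the ethyl group kept away from the fused side. Still, the forecaster reckoned that the ethyl carbon had to press against H6, and pictured its methyl turning out of the plane, leaving a methylene hydrogen such as H8 pointing inward, while the axis bond stretched and the rings bowed a little. The contact between H2 and H10 was counted as a modest extra penalty. Any gain in conjugation seemed small beside the strain, and a lone ortho alkyl group on a biaryl suggested a fairly low barrier, nudged up slightly by the peri-like contact. The amide, the amino acid chain and the chlorine were written off as spectators. The start was pictured as strongly twisted but short of perpendicular.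

Now the computed path. The twist about C7-C5 reads 0° at the saddle, against about 70° before the turn and about 70° after the turn. For the twist at the start the forecast was 68°, about 2° too narrow. On the edge where C9 faces C6, the closest contact at the saddle point is H8···H6 at 1.75 Å. On the edge where C2 faces C3, the closest contact at the transition state is H2···H10 at 1.67 Å. C7-C5 measures 1.51 Å at the saddle point, against 1.49 Å before the turn and 1.49 Å after the turn. Barriers count from the starting form, as gas-phase electronic energy, save where noted. The climb to the saddle point costs a barrier of 16.0 kcal/mol in electronic energy. The path was followed from a single starting conformer. The guess for the barrier in electronic energy, 8.5 kcal/mol, came out 7.5 kcal/mol too low. Thermal terms take it to 17.3 kcal/mol as the free energy of activation at 298 K (Grimme's treatment of low modes). The potential approximates ωB97M-V with def2-TZVPD. The end minus the start is 0.2 kcal/mol in electronic energy, too little to call one the lower. The free energy of the step at 298 K comes to 0.1 kcal/mol.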